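`C/[CH:1]=[CH:6]/[CH-:8][N+:3]#[C:4]C(F)(F)F>>C[C@H:1]1[CH:6]=[CH:8][N:3]=[C:4]1C(F)(F)F`

`C/[CH:1]=[CH:6]/[CH-:8][N+:3]#[C:4]c1ccc([N+](=O)[O-])cc1>>C[C@@H:1]1[CH:6]=[CH:8][N:3]=[C:4]1c1ccc([N+](=O)[O-])cc1`

One class holds both reactions shown: taken from left to right as drawn, either one is a 1,5-electrocyclisation of a C-vinyl nitrile ylide.

The one change between the two reactions is the group on C4: the trifluoromethyl member carries a trifluoromethyl group there, and the 4-nitrophenyl member carries a 4-nitrophenyl group. On the left-hand side of each reaction stands an open chain. C1 bears the methyl group and is double-bonded to C6, C6 is single-bonded to C8, and C8 is joined to N3. The formal negative charge stands on C8 and the formal positive charge on N3, which is triple-bonded to C4. On the right-hand side of each stands a five-membered ring of C1, C6, C8, N3 and C4, with no formal charges. C4-C1 is the new bond, and it closes this ring. C6-C1, double on the left-hand side, is single on the right-hand side. C8-C6, single on the left-hand side, is double on the right-hand side. N3 and C4 are joined by a triple bond on the left-hand side and by a double bond on the right-hand side.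

On both sides the changed group is bonded directly to C4, an atom whose bonds change. On the left-hand side C4 is the end of the chain; on the right-hand side it is the ring atom between N3 and C1. In the trifluoromethyl member, the carbon attached to C4 bears the three fluorine atoms. In the 4-nitrophenyl member, a benzene ring is attached to C4, and its nitro group stands further off, para to that attachment.

Lower means further towards the negative; at 1.0 kcal/mol or less apart, two reaction energies are too close to call; the four reaction energies are electronic energies, computed for the gas phase; one definition serves both members: right-hand side less left-hand side, taken between the reactant and the product, each at its lowest located minimum; at neither level is a structure relaxed again: reactants and products stand as optimised at B3LYP-D3(BJ)/def2-SVP.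

The reaction energies at B3LYP-D3(BJ)/def2-SVP are -39.5 kcal/mol (the trifluoromethyl member) and -39.5 kcal/mol (the 4-nitrophenyl member); the two are the same to the tenth: too close to call.

At B3LYP-D3(BJ)/def2-TZVP the reaction energy of the trifluoromethyl member is -36.7 kcal/mol and that of the 4-nitrophenyl member -38.1 kcal/mol, so that the 4-nitrophenyl member lies 1.4 kcal/mol lower.

The difference, the 4-nitrophenyl member's reaction energy less the trifluoromethyl member's, is itself a reaction energy: that of a formal exchange, the 4-nitrophenyl member's reaction run forwards and the trifluoromethyl member's run backwards.

The shifts from B3LYP-D3(BJ)/def2-SVP to B3LYP-D3(BJ)/def2-TZVP are +2.8 kcal/mol (the trifluoromethyl member) and +1.4 kcal/mol (the 4-nitrophenyl member): the difference goes from 0.0 kcal/mol to -1.4 kcal/mol, a change of 1.4 kcal/mol.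

From 108 reactions of this class 121 pairs were formed and counted: signs aside, the median is 1.3 kcal/mol for a reaction energy's shift and 0.2 kcal/mol for a difference's change, and 0.6 kcal/mol bounds the change in eight pairs out of ten; of 82 pairs with a lower member at B3LYP-D3(BJ)/def2-SVP, that member is still the lower at B3LYP-D3(BJ)/def2-TZVP in 80, the other one in none, and the call is too close in 2; this pair is one of the pairs counted for the class.

If a further pair from the class is to be judged, take the difference as it stands at B3LYP-D3(BJ)/def2-SVP and use that value at B3LYP-D3(BJ)/def2-TZVP: eight pairs out of ten stay within 0.6 kcal/mol; in 80 of the 82 ranked pairs the lower member stays the same; for a single reaction energy the median shift is 1.3 kcal/mol: at least twice a difference's 0.2 kcal/mol; the 0.6 kcal/mol reflects how the differences scatter, not how accurate either level is.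

This pair's own difference changes by 1.4 kcal/mol between the two settings, outside the rule's 0.6 kcal/mol; no ranking can be given at B3LYP-D3(BJ)/def2-SVP; at B3LYP-D3(BJ)/def2-TZVP the 4-nitrophenyl member is the lower.

How often such an estimate holds was counted on some computed cases of the class; for further cases it may hold less often.

On the same geometries the more reliable ωB97M-V/def2-TZVP gives reaction energies of -47.2 kcal/mol for the trifluoromethyl member and -50.2 kcal/mol for the 4-nitrophenyl member.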